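Note to self on one step, drawing first: `C/[N+:4]([CH2-:8])=[CH:1]\[C:5](C)=O.C/[CH:9]=[CH:2]/OC(F)(F)F>>C[N:4]1[CH2:8][C@H:9](C)[C@@H:2](OC(F)(F)F)[C@@H:1]1[C:5](C)=O`. C1 carries the acetyl group, whose carbonyl carbon is C5, and C1 sits next to N4. N4 carries a methyl group and the formal plus charge, and it links to C8, a bare methylene end with the formal minus charge. On the alkene, C2 carries the trifluoromethoxy group and C9 carries a methyl group. Partner A is `[CH2-:8]/[N+:4](C)=[CH:1]/[C:5](C)=O`, which bears C1, N4, C5 and C8, and partner B is `C/[CH:9]=[CH:2]/OC(F)(F)F`, which bears C2 and C9.

As drawn, from left to right, this step is a 1,3-dipolar cycloaddition of an azomethine ylide to an alkene.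

Two bonds form, C1-C2 and C8-C9, and C2-C9 and C1-N4 each drop to a single bond. The product is drawn as a five-membered ring with one nitrogen in it.

Before any numbers, the blind reasoning from the structures. The forecaster thought the trifluoromethyl group would weaken the donation from oxygen, which would leave the alkene only weakly polarised. The forecaster reasoned that bare C8 would be the nucleophilic end and would attack C9. It expected the conjugated C1 to lag, so C8-C9 should be further along than C1-C2 at the transition state. C8-C9 should then be the shorter of the two there and C1-C2 the longer, and the forecaster guessed a length for each. The forecaster guessed a value for the barrier too.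

Now the saddle point, the endo one, with the acetyl carbonyl group s-cis to the reacting double bond beside it. Endo and exo go by the alkene's methyl group here, and not by its ether group. The optimised structure has 2.45 Å for C1-C2 and 2.23 Å for C8-C9 at the transition state. The forecast of 2.50 Å for C1-C2 is 0.05 Å longer than the calculated value and counts as a hit. The forecast of 2.20 Å for C8-C9 is 0.03 Å shorter than the calculated value and counts as a hit. For comparison, the ring in the product has C1-C2 measuring 1.54 Å at the product end of the path and C8-C9 measuring 1.56 Å.

Next, the progress of each bond. Here charges are IAO charges and bond orders are Wiberg bond orders in the IAO basis, at B3LYP-D3(BJ)/def2-SVP. The bond order of C8-C9 at the transition state, 0.35, is larger than that of C1-C2, 0.25. C1-C2 has made 26% of its change in bond order at the transition state, and C8-C9 has made 36% of its change in bond order. The blind forecast that C8-C9 would be further along than C1-C2 at the transition state has the numbers leaning in its favour: they put C8-C9 ahead, though not by enough on every measure for a firm call. What about the old alkene bond? C2-C9 stands at a bond order of 1.53 for C2-C9 at the transition state.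

Where on the path does all this lie? On average the two forming bonds stand at 31% of their change in bond order, and the saddle point is early. The path runs in one stage, and the saddle point has a single imaginary frequency of 384i cm-1.

Which partner gives electrons? Partner A has given up 0.09 e of charge at the transition state, and partner B has taken up 0.09 e of charge at the transition state. The frontier orbitals come next: the gap from the HOMO of partner A to the LUMO of partner B at B3LYP-D3(BJ)/def2-SVP, 5.4 eV, and the gap from the HOMO of partner B to the LUMO of partner A at B3LYP-D3(BJ)/def2-SVP, 5.5 eV, are about the same.

Then the energies. Energies are given in electronic energy at M06-2X/def2-TZVP//B3LYP-D3(BJ)/def2-SVP in the gas phase and a barrier is counted from the complex of the two partners, unless something else is named. What does it cost to bend each partner into shape? The electronic distortion energy of partner A at B3LYP-D3(BJ)/def2-SVP in the gas phase, 10.1 kcal/mol, and that of partner B, 10.4 kcal/mol, are about the same. Between the two bent partners the calculation has an electronic interaction energy of -19.6 kcal/mol between the two distorted partners at the transition state at B3LYP-D3(BJ)/def2-SVP in the gas phase.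

How high is the climb? The step comes out with a barrier of 11.7 kcal/mol at M06-2X/def2-TZVP//B3LYP-D3(BJ)/def2-SVP in the gas phase, in electronic energy, above the complex of the two partners. The blind forecast of 14.5 kcal/mol for the barrier in electronic energy above the complex of the two partners at M06-2X/def2-TZVP//B3LYP-D3(BJ)/def2-SVP in the gas phase lies 2.8 kcal/mol over the calculated value. Where does the step end? It closes with a -43.2 kcal/mol reaction energy at M06-2X/def2-TZVP//B3LYP-D3(BJ)/def2-SVP in the gas phase, in electronic energy, between the minima at the two ends of the path.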